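`C=C[C:3]#[N+:8][O-:4].CC[CH:1]=[S:6]>>C=C[C:3]1=[N:8][O:4][C@@H:1](CC)[S:6]1`

`[CH:3]#[N+:8][O-:4].CC[CH:1]=[S:6]>>CC[C@@H:1]1[O:4][N:8]=[CH:3][S:6]1`

Read from left to right, both reactions drawn here are of one class: each is a 1,3-dipolar cycloaddition of a nitrile oxide to a thiocarbonyl group.

In both reactions, the vinyl member and the hydrogen member, the thiocarbonyl partner is propanethial, a thioaldehyde whose C1 carries an ethyl group and a hydrogen and is doubly bonded to S6. The other partner in each is a nitrile oxide, with C3 triply bonded to N8, a positive formal charge on N8 and a negative one on O4. Two bonds form in both: C3-S6 joins the nitrile oxide carbon to the sulfur, and O4-C1 joins the nitrile oxide oxygen to the thiocarbonyl carbon. S6-C1 drops to a single bond, and C3-N8 drops to a double bond. No bond of either reactant is drawn as broken. The one group that is changed sits directly on C3, an atom that gains a bond: the vinyl member has a vinyl group there, the hydrogen member a hydrogen. Each product is a five-membered ring of C1, O4, N8, C3 and S6, with the ethyl group on C1.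

Both members' barriers are counted from the separated molecules; no lower barrier is named where the two lie within 1.0 kcal/mol; all barriers here are electronic energies in the gas phase; the geometries come from B3LYP-D3(BJ)/def2-SVP for both levels. The vinyl member's barrier stands at 4.6 kcal/mol and the hydrogen member's at 6.6 kcal/mol at M06-2X/def2-TZVP; the gap is 2.0 kcal/mol, and the lower barrier is the vinyl member's. At ωB97M-V/def2-TZVP, the vinyl member has a barrier of 2.4 kcal/mol and the hydrogen member one of 4.9 kcal/mol; the vinyl member's is the lower by 2.5 kcal/mol. Set against M06-2X/def2-TZVP, ωB97M-V/def2-TZVP moves the vinyl member's barrier by -2.2 kcal/mol and the hydrogen member's by -1.7 kcal/mol; the hydrogen member's barrier less the vinyl member's makes a gap of +2.0 kcal/mol before the change and of +2.5 kcal/mol after, a move of 0.5 kcal/mol. Taking the counted pairs of the class together, 50 pairs of 46 reactions, by size, the median move is 2.2 kcal/mol for a barrier and 0.3 kcal/mol for a gap, and eight gaps of ten move by 0.7 kcal/mol or less; 31 of the pairs have a gap that is called at M06-2X/def2-TZVP: at ωB97M-V/def2-TZVP the order is kept in 31 of these, turned round in none and too close to call in none; this pair is one of those counted. Turning to a further pair of the class, the gap at ωB97M-V/def2-TZVP is estimated as the gap at M06-2X/def2-TZVP, plus or minus 0.7 kcal/mol in eight cases of ten; the barriers themselves move at least twice as far: 2.2 kcal/mol in the median against 0.3 kcal/mol; how true either level is lies outside these numbers. Here the gap moves by 0.5 kcal/mol, which is within the allowance of 0.7 kcal/mol; and the order stands: the lower barrier is the vinyl member's at M06-2X/def2-TZVP and at ωB97M-V/def2-TZVP.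

How often such an estimate holds was counted on some computed cases of the class; for further cases it may hold less often.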